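Start with nothing but what is drawn: `c1coc(-[c:1]2nc[cH:4][n:9][n:7]2)n1.c1coc(C[C:8]#[CH:5])n1>>c1coc(C[c:8]2[c:1](-c3ncco3)nc[cH:4][cH:5]2)n1.[N:7]#[N:9]`. On the left stands a six-membered ring with three nitrogens. An oxazole ring sits on C1, and C1 is bonded to N7. C4 carries a hydrogen and is bonded to N9, and N9 is bonded to N7. In the other reactant a triple bond joins C8 to C5: C5 carries a hydrogen, and C8 carries a methylene group that leads to a second oxazole ring. Two bonds form, C4-C5 and C1-C8. Two break, C4-N9 and N7-C1. N7 and N9 leave as dinitrogen. The new ring on the right has six members and one nitrogen, and both oxazole rings stay on it as substituents: one directly on C1, the other through the methylene group on C8. What stays open is where the transition state lies, how high it stands, and whether the bonds change together or one after the other.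

As drawn, from left to right, this step is a Diels-Alder reaction of a triazine or pyridazine with an alkyne in which dinitrogen leaves in the same kinetic step. From the saddle point the path followed at this level leads down to the aromatic ring and dinitrogen and passes the bicyclic adduct's geometry without stopping at a minimum.

Unless something else is named, an energy here is an electronic energy at B3LYP-D3(BJ)/def2-SVP in the gas phase and a barrier is counted from the complex of the two partners. The bond orders are of Wiberg's kind, in the IAO basis. Where on the path does the saddle point stand? The transition state lies at 17% of the stretch of the path in which the bonds change. At that saddle point, how long are C4-C5 and C1-C8, and how much remains of C4-N9 and N7-C1? 17% into the stretch of the path in which the bonds change, the electronic energy at B3LYP-D3(BJ)/def2-SVP in the gas phase stands at 26.4 kcal/mol above the complex of the two partners; C4-C5 is 2.00 Å long (bond order 0.43), C1-C8 is 2.40 Å long (0.25), C4-N9 is 1.39 Å long (1.21), N7-C1 is 1.39 Å long (1.22). How high is that saddle point? The calculation finds a 26.4 kcal/mol barrier in electronic energy above the complex of the two partners at B3LYP-D3(BJ)/def2-SVP in the gas phase. Beside it stands a 28.9 kcal/mol barrier in electronic energy above the complex of the two partners at ωB97M-V/def2-TZVP//B3LYP-D3(BJ)/def2-SVP in the gas phase.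

How far have C4-C5, C1-C8, C4-N9 and N7-C1 come at the transition state? The four forming and breaking bonds have made 20% of their change in bond order at the transition state, on average: by that measure (under 40% early, over 60% late) it is early; where it lies on the way, in per cent of the stretch, is another measure.

C1 and C4 are the ring atoms to watch, and C5 and C8 are the atoms that meet them. Do the new bonds and the breaking bonds change together, or one after the other? Along the path C4-N9 lags behind C4-C5, and along the path N7-C1 lags behind C1-C8. And what of the two breaking bonds, N7-C1 and C4-N9, set against each other? Along the path N7-C1 and C4-N9 change together. The path runs in two stages through a single transition state, with no minimum between them.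

How much is left of C4-N9 and N7-C1 towards the close of the stretch, and what have C4-C5 and C1-C8 become there? 98% into the stretch of the path in which the bonds change, the electronic energy at B3LYP-D3(BJ)/def2-SVP in the gas phase stands at 60.4 kcal/mol below the complex of the two partners; C4-C5 is 1.41 Å long (bond order 1.36), C1-C8 is 1.42 Å long (1.26), C4-N9 is 2.30 Å long (0.09), N7-C1 is 2.26 Å long (0.10). The path goes on beyond the point at 98% of that stretch: the energy there is still 35.5 kcal/mol above the minimum at the product end of the path. The step comes with a reaction energy that comes to -95.9 kcal/mol in electronic energy between the minima at the two ends of the path at B3LYP-D3(BJ)/def2-SVP in the gas phase.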